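The groups on and next to the reacting atoms can be read off the reaction as drawn: `CN(C)C(=O)[C@:2]12[CH:1]=[CH:3][C@H:6]([CH2:10][CH2:4]1)[C:9](C#N)=[C:11]2C#N>>CN(C)C(=O)[c:2]1[cH:1][cH:3][cH:6][c:9](C#N)[c:11]1C#N.[CH2:10]=[CH2:4]`. The step drawn here, read from left to right, is a retro-Diels-Alder loss of an alkene from a bicyclooctadiene to an arene. The reactant has two bridgehead carbons, C2 and C6, joined by three bridges of two carbons each. Bridgehead C2 carries the dimethylamide group through its carbonyl carbon and bears no hydrogen, while bridgehead C6 bears one hydrogen. The bridge of C1 and C3 holds a double bond, with one hydrogen on each carbon; C1 is bonded to C2 and C3 to C6. The bridge of C11 and C9 also holds a double bond, and each of its carbons carries a cyano group, with C11 next to the amide-bearing C2 and C9 next to C6. The bridge of C4 and C10 is saturated: two methylene groups, C4 on C2 and C10 on C6. Any two bridges close a six-membered ring with C2 and C6. Two bonds break, C2-C4 and C6-C10, and these are the two that tie the methylene bridge to the bridgeheads. No bond forms between atoms unbonded in the reactant. C10-C4 rises to a double bond, and the two methylene carbons leave as ethene. The ring of C2, C1, C3, C6, C9 and C11, closed already in the reactant, becomes the arene ring of the product: C2-C1, C2-C11, C3-C6 and C6-C9 gain double-bond character, and C1-C3 and C9-C11, drawn double in the reactant, become arene ring bonds. In that ring C2 keeps the dimethylamide group, C9 and C11 the cyano groups, and C1, C3 and C6 one hydrogen each. In this class one molecule passes through the saddle point; level, geometries and harmonic frequencies: B3LYP-D3(BJ)/def2-SVP, gas phase; both barriers count from the reactant at its lowest located minimum. The energy that vibrations keep at absolute zero, the zero-point energy, differs between starting point and saddle point: that difference is added. The barrier goes from 29.6 kcal/mol in electronic energy to 26.8 kcal/mol with zero-point energy: by -2.8 kcal/mol. 113 reactions of the class are counted: their median correction is -2.7 kcal/mol, and four of five run from -3.0 kcal/mol to -2.5 kcal/mol. Taking 2.7 kcal/mol off the electronic barrier of each of these reactions gave the one with zero-point energy to within 0.3 kcal/mol in at least four cases in five: the margin to keep. Here: 26.9 kcal/mol with the median correction, 26.8 kcal/mol by the calculation: 0.1 kcal/mol apart, inside the margin.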